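`c1cc(Cl)ccc1CSc1c([C:3](n2ccnc2)=[CH2:5])cccc1.C1CCC[CH:9]C1`

How close do C5 and C9 stand at the transition state of this step, and how high is its barrier?

The reaction as drawn: `c1cc(Cl)ccc1CSc1c([C:3](n2ccnc2)=[CH2:5])cccc1.C1CCC[CH:9]C1>>S(Cc1ccc(Cl)cc1)c1ccccc1[C:3](n1ccnc1)[CH2:5][CH:9]1CCCCC1`

What happens here is an addition of a carbon radical to the unsubstituted end of a vinyl arene.

Which bonds change? One new bond forms, C5-C9, between the methylene carbon of the substrate and the radical carbon of the cyclohexyl radical. C5-C3, a double bond in the substrate, falls to a single bond in the product, and C3 bears the unpaired electron there.

Which groups sit on the reacting atoms? C5 carries two hydrogens. C3 carries a five-membered ring with two nitrogen atoms, joined through one of them, and a benzene ring. The ring carbon next to that attachment bears a sulfur atom, and this sulfur is also bonded to a methylene group on a chlorinated benzene ring. C9 carries one hydrogen and belongs to the six-membered carbon ring.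

How far apart are the two carbons at the transition state? The calculation gives C5-C9 measuring 2.34 Å in the transition structure, against a C5-C9 distance of 1.55 Å at the end of the path.

And what of C5-C3 in the three structures? The optimised geometries give a C5-C3 length of 1.33 Å at the path's start, a C5-C3 distance of 1.35 Å at the saddle and a C5-C3 distance of 1.50 Å at the product end of the path.

How large is the barrier, then? The origin of both geometries and energies is OrbMol v2 (a neural network potential). As for the energies, values are gas-phase free energy (298 K, 1 atm, low modes after Grimme), counted from the partners' complex. This step has a barrier that comes to 6.7 kcal/mol. The start is one located arrangement of the partners, in one conformer, which need not be the lowest.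

Where does the step finish? The computed value is a reaction energy of -25.6 kcal/mol from one end of the path to the other. The potential imitates ωB97M-V/def2-TZVPD.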